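In `[CH:2]#[N+:7][O-:5]`, C2 bears one hydrogen and is joined to N7, which carries the terminal oxygen O5; no other group sits on the three atoms of this nitrile oxide. In the alkene `O=C(c1ccco1)[CH:9]=[CH2:4]`, the carbon-carbon double bond runs from C9 to the terminal methylene C4. C9 bears a ketone carbonyl, and the carbonyl carbon is joined to a furan ring at the ring carbon next to the ring oxygen. C4 bears hydrogens alone.

Each end of the three-atom unit must bond to one alkene carbon, and two orientations can do this. One is the substituted carbon at carbon path: `[CH:2]#[N+:7][O-:5].O=C(c1ccco1)[CH:9]=[CH2:4]>>O=C(c1ccco1)[C@H:9]1[CH:2]=[N:7][O:5][CH2:4]1`. Here C2-C9 forms and O5-C4 forms, and the ketone ends on the ring carbon bonded to C2 in `O=C(c1ccco1)[C@H]1C=NOC1`. The other is the substituted carbon at oxygen path: `[CH:2]#[N+:7][O-:5].O=C(c1ccco1)[CH:9]=[CH2:4]>>O=C(c1ccco1)[C@H:9]1[O:5][N:7]=[CH:2][CH2:4]1`. Here C2-C4 forms and O5-C9 forms, and the ketone ends on the ring carbon bonded to O5 in `O=C(c1ccco1)[C@@H:9]1[CH2:4][CH:2]=[N:7][O:5]1`. On both paths the bond between C4 and C9 drops to a single bond, and the bond between C2 and N7 drops from a triple to a double bond. In both transition states the ketone carbonyl is s-cis to the reacting C4-C9 double bond, with the reacting atoms in a ring of five atoms.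

From these structures the forecaster reasoned that the ketone would make the alkene electron-poor and that the alkene would ask the dipole to donate. The forecaster reasoned that O5 would be the nucleophilic end of the dipole and that the terminal C4 would be the most electrophilic alkene carbon. One would expect this pull alone to bring O5 to C4. The forecaster argued that the substituent on C9 would work against this pull. It reasoned that the stronger bond would form through C2 at the alkene carbon without a substituent. It reasoned that O5 with its looser forming bond would tolerate a substituted neighbour better. The forecaster expected that the substituted carbon at oxygen path would have the lower barrier, and it guessed a figure for the gap between the two barriers.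

Barriers are counted from the separated molecules; unless something else is named they are given in electronic energy, in the gas phase, at ωB97M-V/def2-TZVP//B3LYP-D3(BJ)/def2-SVP. On the direction of the difference, the blind forecast that the substituted carbon at oxygen path would have the lower barrier holds: the barrier in electronic energy above the separated molecules at ωB97M-V/def2-TZVP//B3LYP-D3(BJ)/def2-SVP in the gas phase on the substituted carbon at carbon path, 12.1 kcal/mol, is higher than that on the substituted carbon at oxygen path, 10.5 kcal/mol. The blind forecast of 1.5 kcal/mol for the gap by which the substituted carbon at oxygen path would lie below the other, both barriers taken in electronic energy above the separated molecules at ωB97M-V/def2-TZVP//B3LYP-D3(BJ)/def2-SVP in the gas phase, came out 0.1 kcal/mol too small, which counts as a hit. The substituted carbon at oxygen path is favoured over the substituted carbon at carbon path, of the paths computed, and the barrier in electronic energy above the separated molecules at ωB97M-V/def2-TZVP//B3LYP-D3(BJ)/def2-SVP in the gas phase of the substituted carbon at carbon path lies 1.6 kcal/mol above that of the substituted carbon at oxygen path.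

The two transition states can now be set side by side through their bond orders and charges: the bond orders are of Wiberg's kind, in the IAO basis and the charges are IAO charges, at B3LYP-D3(BJ)/def2-SVP. The transition state is early in both paths, and the two paths are about the same in the mean share of their change in bond order that the two forming bonds have made, the charge on C2 and the charge on O5, all at the transition state.

The next question is the balance between the two forming bonds within each path. The synchronicity at the transition state of the substituted carbon at oxygen path, 0.72, is smaller than that at the transition state of the substituted carbon at carbon path, 1.00. On the path that joins C2 to the substituted alkene carbon, the calculation finds that C2-C9 and O5-C4 are about equally far along at the transition state of the substituted carbon at carbon path.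

Now the two alkene carbons at the saddle points, taken one path at a time. The optimised structures show a charge of -0.25 e on C4 at the transition state of the substituted carbon at oxygen path and a charge of -0.17 e on C9. Next come a charge of -0.21 e on C4 at the transition state of the substituted carbon at carbon path and a charge of -0.21 e on C9.

The two products, each with its ring of five atoms, remain to be compared. For these, the reaction energy in electronic energy between the separate, relaxed molecules of the two sides at ωB97M-V/def2-TZVP//B3LYP-D3(BJ)/def2-SVP in the gas phase on the substituted carbon at oxygen path, -47.3 kcal/mol, and that on the substituted carbon at carbon path, -46.7 kcal/mol, are about the same. The two transition states also have barriers from the geometry level itself: the barrier in electronic energy above the separated molecules at B3LYP-D3(BJ)/def2-SVP in the gas phase on the substituted carbon at carbon path, 8.3 kcal/mol, is higher than that on the substituted carbon at oxygen path, 5.7 kcal/mol.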